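`COC[C:6]1=[CH:9][C@H:1]([B:8](OC)OC)[CH:2]=[CH:5]1`

A: Boron B8 sits on ring carbon C1, and it carries two methoxy groups. C1 also bears one hydrogen, and its ring neighbours are C2 and C9. The ring has five carbon atoms. The methoxymethyl group sits on C6, which is bonded to C5 and C9. As drawn, C2-C5 and C6-C9 are the double bonds of the ring.

B: And the step itself?

A: It runs `COC[C:6]1=[CH:9][C@H:1]([B:8](OC)OC)[CH:2]=[CH:5]1>>COC[C:6]1=[CH:5][C@@H:2]([B:8](OC)OC)[CH:1]=[CH:9]1`. As drawn, from left to right, this step is a [1,5]-sigmatropic shift of a boryl group around a cyclopentadiene ring. The two sides of this step are mirror images of one molecule, which a drawing without stereo marks does not show: the step is degenerate.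

B: Which bonds have to change?

A: B8-C2 forms and B8-C1 breaks. C1-C9 and C5-C6 rise to double bonds, and C2-C5 and C6-C9 drop to single bonds.

B: What would one expect from the structures alone?

A: The forecaster reasoned that the empty p orbital on boron would overlap with the ring's pi system as the old bond loosened. The forecaster pictured boron sliding to C2 through a bridged arrangement. The forecaster argued that lone pairs on the two oxygen atoms would donate into that orbital and weaken its hold on the pi system. The barrier should then stand above that of a dialkylboryl group and below that of a hydrogen shift on the same ring.

B: And the shape of the path?

A: The forecaster judged the step symmetric, so the transition state should lie centred between the two minima. The breaking and forming bonds should change together. The path should run in a single smooth stage with no intermediate.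

B: What do the numbers rest on?

A: Unless something else is named, an energy here is an electronic energy at B3LYP-D3(BJ)/def2-SVP in the gas phase, and a barrier is counted from the minimum at the reactant end of the path. The bond orders are of Wiberg's kind, in the IAO basis.

B: Where do B8, C1 and C2 stand at the first point?

A: In the calculation, at 1% of the stretch of the path in which the bonds change the electronic energy at B3LYP-D3(BJ)/def2-SVP in the gas phase is 2.5 kcal/mol above the minimum at the reactant end of the path, with B8-C2 at 2.26 Å (bond order 0.11), B8-C1 at 1.61 Å (0.84).

B: How many stages does the path have?

A: The blind forecast that the path would run in one stage holds: the path has a single stage.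

B: Where does the transition state lie?

A: The transition state comes at 49% of the stretch of the path in which the bonds change. For B8 between C1 and C2, at 49% of the stretch of the path in which the bonds change the electronic energy at B3LYP-D3(BJ)/def2-SVP in the gas phase is 14.0 kcal/mol above the minimum at the reactant end of the path, with B8-C2 at 1.80 Å (bond order 0.50), B8-C1 at 1.81 Å (0.49). The blind forecast that the transition state would be central holds: judged by how far the bond changes have come at the transition state, 51% on average (under 40% early, over 60% late), the transition state is central; the per cent of the stretch says where it lies on the way, which is another measure.

B: What about the sequence of the two boron-carbon bonds?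

A: B8-C2 is half changed at 47% of the stretch of the path in which the bonds change. B8-C1 is half changed at 51% of that stretch. The blind forecast that the two bonds would change together along the path is left without a verdict here.

B: How high is the barrier?

A: A second calculation on the same geometries gives a 14.8 kcal/mol barrier in electronic energy above the minimum at the reactant end of the path at ωB97M-V/def2-TZVP//B3LYP-D3(BJ)/def2-SVP in the gas phase. The path itself carries a 14.0 kcal/mol barrier in electronic energy above the minimum at the reactant end of the path at B3LYP-D3(BJ)/def2-SVP in the gas phase. The blind forecast of 16.0 kcal/mol for the barrier in electronic energy above the minimum at the reactant end of the path at B3LYP-D3(BJ)/def2-SVP in the gas phase was 2.0 kcal/mol too high, which counts as a hit.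

B: And beyond?

A: The point at 49% of the stretch of the path in which the bonds change is not the path's end: its energy stands 13.0 kcal/mol above the minimum at the product end of the path. The step carries a reaction energy of 1.0 kcal/mol in electronic energy between the minima at the two ends of the path at B3LYP-D3(BJ)/def2-SVP in the gas phase.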